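I start from one member as drawn, `c1ccc([N-:8][N+:2]#[CH:5])cc1.N#CC[CH:7]=[CH2:4]>>N#CC[C@H:7]1[CH:5]=[N:2][N:8](c2ccccc2)[CH2:4]1`. Two bonds have to be made: C5-C7 and N8-C4. Nothing is drawn as cut. I check what else changes in the drawing. C5-N2 is drawn triple on the left and double on the right. C7-C4 drops to a single bond. The reacting atoms are C5, N2, N8, C4 and C7, and at the transition state they form a ring of five atoms. That holds in all five members.

Now the reactants. One of them is the same throughout: `[CH:5]#[N+:2][N-:8]c1ccccc1`. I read it from end to end. C5 is the terminal carbon and bears one hydrogen. N2 is the central nitrogen. N8 is the outer nitrogen and bears the phenyl ring. The other reactant is an alkene. C4 is its bare methylene end, and C7 is the carbon that bears a group. That group is the one thing that varies.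

I write the five alkenes down. The cyanomethyl member has `C=CCC#N`. The nitro member has `C=C[N+](=O)[O-]`. The methylseleno member has `C=C[Se]C`. The methyl member has `C=CC`. The methoxy member has `C=COC`.

Where does the variation sit? Directly on a reacting atom. C7 is an end of the new bond C5-C7, and it is the neighbour of C4, which is an end of the new bond N8-C4. C4 bears hydrogens alone in all five alkenes.

I sort the groups by the atom that touches C7. That gives four kinds of atom. Carbon comes in the cyanomethyl and methyl members, and in the cyanomethyl member a methylene stands between C7 and the cyano group. Nitrogen comes in the nitro member. Selenium comes in the methylseleno member and oxygen in the methoxy member, and each of those two atoms bears a methyl group. I commit to that grouping.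

Then I look at a product, `CO[C@@H:7]1[CH:5]=[N:2][N:8](c2ccccc2)[CH2:4]1`. The ring holds C5, N2, N8, C4 and C7. C5 is double-bonded to N2 and still bears its hydrogen. N8 still bears the phenyl ring. C7 is now a ring carbon between C5 and C4, with the group still on it. Every product has this same frame.

Two questions stay open. How high is the barrier for each group on C7? What else changes along with it from member to member? I take them one quantity at a time.

Energies come next. The level is ωB97M-V/def2-TZVP//B3LYP-D3(BJ)/def2-SVP in the gas phase, the energies are given in electronic energy and a barrier is counted from the separated molecules, unless something else is named. The climb comes out, in rising order of the barrier in electronic energy above the separated molecules at ωB97M-V/def2-TZVP//B3LYP-D3(BJ)/def2-SVP in the gas phase: the nitro member, 1.8 kcal/mol; the cyanomethyl member, 5.7 kcal/mol; the methylseleno member, 7.8 kcal/mol, and the methyl member, 8.2 kcal/mol, about the same; the methoxy member, 10.8 kcal/mol. The five members span a range of 9.0 kcal/mol between the lowest and the highest value of the barrier in electronic energy above the separated molecules at ωB97M-V/def2-TZVP//B3LYP-D3(BJ)/def2-SVP in the gas phase in the series.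

The next quantity is the energy of the whole step, from the two reactants to the ring. In the calculation, in rising order of the reaction energy in electronic energy between the separate, relaxed molecules of the two sides at ωB97M-V/def2-TZVP//B3LYP-D3(BJ)/def2-SVP in the gas phase: the methylseleno member, -69.9 kcal/mol; the nitro member, -68.4 kcal/mol, and the cyanomethyl member, -68.1 kcal/mol, and the methyl member, -67.8 kcal/mol, about the same; the methoxy member, -63.4 kcal/mol. Does the reaction energy go along with the barrier here?

Among the five members, in four of the six pairs that differ in both, the lower barrier in electronic energy above the separated molecules at ωB97M-V/def2-TZVP//B3LYP-D3(BJ)/def2-SVP in the gas phase goes with the lower reaction energy between the separate, relaxed molecules of the two sides, in the other two with the higher: the two do not go one way together; in three further pairs the barrier differs though the reaction energy does not.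

Now I go to the transition states themselves. By bond order is meant the Wiberg bond order in the IAO basis, by charge the IAO charge, at B3LYP-D3(BJ)/def2-SVP. How far have the two new bonds come at that point? The transition state is early in all five members. I take the members in turn. The two forming bonds have made 23% of their change in bond order on average at the transition state of the methyl member, and the two forming bonds have made 23% of their change in bond order on average at the transition state of the methylseleno member. The two forming bonds have made 24% of their change in bond order on average at the transition state of the cyanomethyl member, and the two forming bonds have made 24% of their change in bond order on average at the transition state of the nitro member. For the remaining one, the two forming bonds have made 26% of their change in bond order on average at the transition state of the methoxy member.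

How evenly do the two new bonds share that change? Across the five, in rising order of the synchronicity at the transition state: the methoxy member, 0.86, and the methyl member, 0.86, and the methylseleno member, 0.87, and the cyanomethyl member, 0.89, about the same; the nitro member, 0.97. For one member I can say it bond by bond: at the transition state of the nitro member, N8-C4 and C5-C7 are about equally far along.

Now the charges, one atom at a time. I begin with the atom that bears the group. The computed values run, in rising order of the charge on C7 at the transition state: the methylseleno member, -0.27 e; the cyanomethyl member, -0.14 e, and the methyl member, -0.13 e, and the nitro member, -0.12 e, about the same; the methoxy member, 0.06 e. Does the charge on C7 go along with the barrier?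

Among the five members, in four of the six pairs that differ in both, the lower barrier in electronic energy above the separated molecules at ωB97M-V/def2-TZVP//B3LYP-D3(BJ)/def2-SVP in the gas phase goes with the more negative charge on C7 at the transition state, in the other two with the more positive: the two do not go one way together; in three further pairs the barrier differs though that charge does not.

C4 is the alkene carbon with no group on it, and N8 bonds to it. What does it carry at the transition state? The calculation finds a charge of -0.26 e on C4 at the transition state of the nitro member, a charge of -0.28 e on C4 at the transition state of the methyl member and a charge of -0.28 e on C4 at the transition state of the cyanomethyl member. Beside these stand a charge of -0.29 e on C4 at the transition state of the methylseleno member and a charge of -0.35 e on C4 at the transition state of the methoxy member. Does the charge on C4 go along with the barrier?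

Among the five members, in every pair that differs in both, the lower barrier in electronic energy above the separated molecules at ωB97M-V/def2-TZVP//B3LYP-D3(BJ)/def2-SVP in the gas phase goes with the less negative charge on C4 at the transition state; in four further pairs the barrier differs though that charge does not.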